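I start with the drawing: `Fc1ccc([C:8]#[N+:1][CH2-:6])cc1.C[C:7]#[C:9]c1ncco1>>C[C:7]1=[C:9](c2ncco2)[CH2:6][N:1]=[C:8]1c1ccc(F)cc1`. On the left, C8 carries the fluorophenyl group and is bonded to N1. N1 bears the formal positive charge. N1 is also bonded to C6, a methylene end with the formal negative charge. In the other molecule, C7 carries a methyl group. C9 carries the oxazole ring.

The step drawn here, read from left to right, is a 1,3-dipolar cycloaddition of a nitrile ylide to an alkyne.

Two bonds must form. C8-C7 is a new bond. C6-C9 is a new bond. C7-C9 and N1-C8 are each drawn triple on the left and double on the right. The ring drawn in the product has five atoms: C6, N1, C8, C7 and C9. That settles the connectivity, and I move on to the energies.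

I begin with the forecaster's reasoning. The forecaster judged the nitrile ylide a very reactive dipole. The forecaster reasoned that the dipole would be the nucleophilic component. It reasoned that the oxazole ring would make the alkyne electron-poor. It expected a small gap between the partners. The climb from the complex should therefore be easy. The forecaster reasoned that two pi bonds would be traded for two sigma bonds. It expected a conjugated product linking the aryl and oxazole groups. A strong release of energy should come with that trade.

Now I need real energies. Energies are given in electronic energy at ωB97M-V/def2-TZVP//B3LYP-D3(BJ)/def2-SVP in the gas phase, unless something else is named, and a barrier is counted from the complex of the two partners. For the climb, the calculation gives a barrier of 11.7 kcal/mol in electronic energy above the complex of the two partners at ωB97M-V/def2-TZVP//B3LYP-D3(BJ)/def2-SVP in the gas phase. The blind forecast of 9.0 kcal/mol for the barrier in electronic energy above the complex of the two partners at ωB97M-V/def2-TZVP//B3LYP-D3(BJ)/def2-SVP in the gas phase lies 2.7 kcal/mol under the calculated value.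

How much does that number depend on the method? I hold the structures still and vary only the method. With the saddle point and the minima on both sides kept as optimised at B3LYP-D3(BJ)/def2-SVP, the barrier in electronic energy above the complex of the two partners in the gas phase comes to 10.9 kcal/mol at B3LYP-D3(BJ)/def2-SVP, 9.8 kcal/mol at B3LYP-D3(BJ)/6-31G(d), 10.1 kcal/mol at PBE0-D3(BJ)/def2-SVP, 10.1 kcal/mol at PBE0-D3(BJ)/def2-TZVP and 11.7 kcal/mol at ωB97M-V/def2-TZVP.

I take the changes one at a time. I begin with a new basis on the same functional. Set against B3LYP-D3(BJ)/def2-SVP, B3LYP-D3(BJ)/6-31G(d)//B3LYP-D3(BJ)/def2-SVP lowers the barrier, counted from the complex of the two partners, by 1.1 kcal/mol, both in electronic energy in the gas phase. Next I swap the functional. Set against B3LYP-D3(BJ)/def2-SVP, PBE0-D3(BJ)/def2-SVP//B3LYP-D3(BJ)/def2-SVP moves the barrier, counted from the complex of the two partners, by 0.8 kcal/mol, which counts as about the same, both in electronic energy in the gas phase. Then I enlarge the basis on that new functional. Set against B3LYP-D3(BJ)/def2-SVP, PBE0-D3(BJ)/def2-TZVP//B3LYP-D3(BJ)/def2-SVP moves the barrier, counted from the complex of the two partners, by 0.8 kcal/mol, which counts as about the same, both in electronic energy in the gas phase.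

That leaves the end of the path, the closed ring. The geometry's own method has a reaction energy in electronic energy between the minima at the two ends of the path at B3LYP-D3(BJ)/def2-SVP in the gas phase that comes to -86.2 kcal/mol. The reference method has a reaction energy in electronic energy between the minima at the two ends of the path at ωB97M-V/def2-TZVP//B3LYP-D3(BJ)/def2-SVP in the gas phase that comes to -91.5 kcal/mol. As for where the step lands, the blind forecast of -70.0 kcal/mol for the reaction energy in electronic energy between the minima at the two ends of the path at ωB97M-V/def2-TZVP//B3LYP-D3(BJ)/def2-SVP in the gas phase lies 21.5 kcal/mol over the calculated value.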